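In this case the forecaster had the structures of both partners, the bonds that change, the level, the medium and the question asked, and it had no number of the calculation. It could read connectivity and formal charges from the drawing. It could see no geometry, no computed charge, no orbital energy and no energy of any other kind. The step as drawn is `COC(=O)[N-:2]/[N+:9](C)=[N:7]/C.COC(=O)[CH:6]=[CH2:8]>>COC(=O)[N:2]1[N:9](C)[N:7](C)[C@H:6](C(=O)OC)[CH2:8]1`. As drawn, from left to right, this step is a 1,3-dipolar cycloaddition of an azimine to an alkene. Partner A is `C/[N:7]=[N+:9](\C)[N-:2]C(=O)OC`, which bears N2, N7 and N9, and partner B is `[CH2:8]=[CH:6]C(=O)OC`, which bears C6 and C8.

The drawing alone settles a good deal. In partner A, N2 bears the ester group and a formal negative charge, N9 bears a methyl group and a formal positive charge, and N7 bears a second methyl group and is joined to N9 by a drawn double bond. In partner B, C6 bears the ester group and is joined by a drawn double bond to the methylene end C8. The new bonds are N7-C6 and N2-C8, and they close a five-membered ring of N2, N9, N7, C6 and C8. N7-N9 drops to a single bond. C6-C8 drops to a single bond.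

The forecaster reasoned that N2 should be the nucleophilic end of the dipole. It reasoned that the ester group at C6 should make C8 the electrophilic site of the alkene. The forecaster pictured N7 as a weaker imine nitrogen paired with C6. The forecaster thought the group on N2 should temper that nitrogen somewhat. From such an unequal pairing one would expect a clearly uneven transition state, with N2-C8 the shorter contact and N7-C6 the longer one. The forecaster argued that a large exothermicity should bring the transition state early on the path. It reasoned that a dipole rich in heteroatoms should react readily with partner B.

The optimised transition state can now be taken bond by bond. The structure has N2-C8 measuring 2.02 Å at the transition state. The forecast of 2.10 Å for N2-C8 came out 0.08 Å too long, which counts as a hit. The other new bond comes with N7-C6 measuring 2.19 Å. The forecast of 2.45 Å for N7-C6 came out 0.26 Å too long. For scale, the ring at the end of the path has N2-C8 measuring 1.47 Å at the product end of the path and N7-C6 measuring 1.48 Å.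

Lengths are one measure of change, and bond orders are another. Here charges are IAO charges and bond orders are Wiberg bond orders in the IAO basis, at B3LYP-D3(BJ)/def2-SVP. The two new bonds show N2-C8 with a bond order of 0.45 at the transition state and N7-C6 with a bond order of 0.34. The bonds inside the partners show N7-N9 with a bond order of 1.36, C6-C8 with a bond order of 1.43 and N9-N2 with a bond order of 1.18. Measured against the ring, N2-C8 has covered 46% of the way to its product bond order, and N7-C6 has covered 35% of the way to its product bond order. On average the two forming bonds stand at 40% of their change in bond order. Along the path the bonds change in one stage. As for the place of the saddle point on the path, the blind forecast that the transition state would be early does not hold: the saddle point is central.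

The charges on the four ring-closing atoms can be read in pairs, each atom at both points. The anionic terminus has N2 with a charge of -0.35 e at the reactant end of the path and N2 with a charge of -0.26 e at the transition state. The other terminus of the dipole has N7 with a charge of -0.23 e at the reactant end of the path and N7 with a charge of -0.17 e at the transition state. On partner B the same comparison gives C6 with a charge of -0.19 e at the reactant end of the path and C6 with a charge of -0.21 e at the transition state. Its methylene end has C8 with a charge of -0.23 e at the reactant end of the path and C8 with a charge of -0.22 e at the transition state.

Two further quantities belong to the separated partners. Partner A has the HOMO of partner A at -6.4 eV at B3LYP-D3(BJ)/def2-SVP and the LUMO of partner A at -1.7 eV at B3LYP-D3(BJ)/def2-SVP. Partner B has the HOMO of partner B at -7.6 eV at B3LYP-D3(BJ)/def2-SVP and the LUMO of partner B at -1.4 eV at B3LYP-D3(BJ)/def2-SVP. Pairing these orbitals across the two molecules, the gap from the HOMO of partner B to the LUMO of partner A at B3LYP-D3(BJ)/def2-SVP, 5.9 eV, is larger than the gap from the HOMO of partner A to the LUMO of partner B at B3LYP-D3(BJ)/def2-SVP, 4.9 eV.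

Energies now enter the account, and energies are given in enthalpy at ωB97M-V/def2-TZVP//B3LYP-D3(BJ)/def2-SVP in the gas phase, unless something else is named, and a barrier is counted from the complex of the two partners. The path computed for this step runs through the exo saddle point. Bending each partner into its saddle-point shape has a price: the electronic distortion energy of partner A at B3LYP-D3(BJ)/def2-SVP in the gas phase, 13.4 kcal/mol, is larger than that of partner B, 8.5 kcal/mol. Opposite that price stands an electronic interaction energy of -23.5 kcal/mol between the two distorted partners at the transition state at B3LYP-D3(BJ)/def2-SVP in the gas phase. Between the two ends of the path the calculation yields a reaction energy of -27.4 kcal/mol in enthalpy between the minima at the two ends of the path at ωB97M-V/def2-TZVP//B3LYP-D3(BJ)/def2-SVP in the gas phase. Last comes a barrier in enthalpy above the complex of the two partners at ωB97M-V/def2-TZVP//B3LYP-D3(BJ)/def2-SVP in the gas phase that comes to 13.9 kcal/mol. The blind forecast of 13.5 kcal/mol for the barrier in enthalpy above the complex of the two partners at ωB97M-V/def2-TZVP//B3LYP-D3(BJ)/def2-SVP in the gas phase came out 0.4 kcal/mol too low, which counts as a hit.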